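Two molecules stand at the start. In `[CH2-:8][N+:3]#[C:5]c1ccccc1` a phenyl group sits on C5, C5 is joined to N3, and N3 carries the methylene end C8; the formal positive charge stands on N3 and the formal negative charge on C8. In `[CH2:4]=[CH:9]C(N)=O` the amide group sits on C9, and C9 is double-bonded to C4, which carries hydrogens alone. C5 and C9 are the substituted carbons of the two partners, and C4 is the unsubstituted carbon of the alkene.

Two new carbon-carbon bonds must form, and the partners can meet in two ways. On the substituted carbon at substituted carbon path, C5-C9 and C8-C4 form, and C9-C4 drops to a single bond. The whole change is `c1ccc([C:5]#[N+:3][CH2-:8])cc1.NC(=O)[CH:9]=[CH2:4]>>NC(=O)[C@H:9]1[C:5](c2ccccc2)=[N:3][CH2:8][CH2:4]1`, with `NC(=O)[C@@H:9]1[CH2:4][CH2:8][N:3]=[C:5]1c1ccccc1` as its product. On the substituted carbon at unsubstituted carbon path, C5-C4 and C8-C9 form, and C4-C9 drops to a single bond. That change is `c1ccc([C:5]#[N+:3][CH2-:8])cc1.NC(=O)[CH:9]=[CH2:4]>>NC(=O)[C@@H:9]1[CH2:8][N:3]=[C:5](c2ccccc2)[CH2:4]1`, with `NC(=O)[C@@H]1CN=C(c2ccccc2)C1` as its product. Both products are five-membered rings in which the phenyl-bearing carbon is double-bonded to nitrogen. The amide-bearing carbon stands next to the phenyl-bearing carbon in one product and is separated from it by a methylene group in the other.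

The forecaster reasoned that the phenyl-bearing partner would be the nucleophile and the amide-bearing alkene the electrophile. It thought, probably mistakenly, that C8 would be the most nucleophilic atom of that partner; in a nitrile ylide of this kind that is usually the nitrile carbon, C5. The forecaster argued that the amide group would polarize the alkene and would make C4 its most electrophilic carbon. It reasoned from these premises that the union of C8 with C4 would be the ideal match. The forecaster judged that the contact of the phenyl group with the amide-bearing C9 would be a small penalty. It argued that the other pairing would spare that contact but, on the same premises, would give a poorer orbital match. The forecaster expected that the substituted carbon at substituted carbon path would have the lower barrier and would lie below the other by a clear gap.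

In what follows, energies are given in electronic energy at ωB97M-V/def2-TZVP//B3LYP-D3(BJ)/def2-SVP in the gas phase, unless something else is named, and a barrier is counted from the separated molecules. The order of the two barriers: the blind forecast that the substituted carbon at substituted carbon path would have the lower barrier does not hold: the barrier in electronic energy above the separated molecules at ωB97M-V/def2-TZVP//B3LYP-D3(BJ)/def2-SVP in the gas phase on the substituted carbon at unsubstituted carbon path, -0.6 kcal/mol, is lower than that on the substituted carbon at substituted carbon path, 0.8 kcal/mol. The blind forecast of 3.0 kcal/mol for the gap by which the substituted carbon at substituted carbon path would lie below the other, both barriers taken in electronic energy above the separated molecules at ωB97M-V/def2-TZVP//B3LYP-D3(BJ)/def2-SVP in the gas phase, came out 4.4 kcal/mol too large.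

The saddle points come next, and in both the amide carbonyl group is s-cis to the reacting C9-C4 double bond. The charges are IAO charges and the bond orders are of Wiberg's kind, in the IAO basis, at B3LYP-D3(BJ)/def2-SVP. The transition state is early in both paths. In the new bonds, C5-C9 stands at 16% of its change in bond order at the transition state of the substituted carbon at substituted carbon path, and C8-C4 stands at 27% of its change in bond order. For the other pairing of atoms, C5-C4 stands at 25% of its change in bond order at the transition state of the substituted carbon at unsubstituted carbon path, and C8-C9 stands at 15% of its change in bond order.

Side by side, the substituted carbon at unsubstituted carbon path is favoured over the substituted carbon at substituted carbon path, of the paths computed, and the barrier in electronic energy above the separated molecules at ωB97M-V/def2-TZVP//B3LYP-D3(BJ)/def2-SVP in the gas phase of the substituted carbon at substituted carbon path lies 1.4 kcal/mol above that of the substituted carbon at unsubstituted carbon path. The two products come next: the reaction energy in electronic energy between the separate, relaxed molecules of the two sides at ωB97M-V/def2-TZVP//B3LYP-D3(BJ)/def2-SVP in the gas phase on the substituted carbon at unsubstituted carbon path, -78.7 kcal/mol, and that on the substituted carbon at substituted carbon path, -78.7 kcal/mol, are about the same. For the level used for the geometries, the barrier in electronic energy above the separated molecules at B3LYP-D3(BJ)/def2-SVP in the gas phase on the substituted carbon at unsubstituted carbon path, -3.4 kcal/mol, and that on the substituted carbon at substituted carbon path, -3.3 kcal/mol, are about the same.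

The charges at the saddle points now set the two paths against each other. The charge on C8 at the transition state of the substituted carbon at unsubstituted carbon path, -0.24 e, and that at the transition state of the substituted carbon at substituted carbon path, -0.25 e, are about the same. The alkene carbons appear as C9 with a charge of -0.23 e at the transition state of the substituted carbon at substituted carbon path and C4 with a charge of -0.27 e. The rival pairing has C4 with a charge of -0.25 e at the transition state of the substituted carbon at unsubstituted carbon path and C9 with a charge of -0.25 e. At the phenyl-bearing atom, the charge on C5 at the transition state of the substituted carbon at substituted carbon path, 0.10 e, is more positive than that at the transition state of the substituted carbon at unsubstituted carbon path, 0.04 e. Does the charge on C5 at the transition state go along with the barrier in this pair?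

In this pair the lower barrier in electronic energy above the separated molecules at ωB97M-V/def2-TZVP//B3LYP-D3(BJ)/def2-SVP in the gas phase goes with the less positive charge on C5 at the transition state.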